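I start from the drawing: `C[C:5]#[N+:8][CH2-:2].COC[C:1]#[CH:7]>>COC[C:1]1=[CH:7][CH2:2][N:8]=[C:5]1C`. C5 bears a methyl group and is triple-bonded to N8. N8 carries the methylene end C2. N8 has the formal positive charge and C2 the formal negative one. On the alkyne, C1 bears the methoxymethyl group and C7 bears a hydrogen. C5-C1 forms, and C2-C7 forms. The product as drawn holds a five-membered ring.

As drawn, from left to right, this step is a 1,3-dipolar cycloaddition of a nitrile ylide to an alkyne.

Before any number, I take what a forecaster expected from these structures. The forecaster reasoned that this ylide carries a very high-lying frontier orbital. It reasoned that the dipole needs no activation to meet an unpolarised alkyne. It expected small distortion of the linear ylide on the way up. It expected a low barrier from that. For the reaction energy, the forecaster reasoned that two strong carbon-carbon sigma bonds are gained. It reasoned that the charge-separated dipole is consumed. It expected conjugation between the imine and the alkene in the ring to help. It expected a strongly exothermic step.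

Now I need an energy: the level is ωB97M-V/def2-TZVP//B3LYP-D3(BJ)/def2-SVP in the gas phase, the energies are given in electronic energy and a barrier is counted from the separated molecules, unless something else is named. For this saddle point the calculation finds a barrier of 5.9 kcal/mol at ωB97M-V/def2-TZVP//B3LYP-D3(BJ)/def2-SVP in the gas phase, in electronic energy, above the separated molecules. The blind forecast of 8.0 kcal/mol for the barrier in electronic energy above the separated molecules at ωB97M-V/def2-TZVP//B3LYP-D3(BJ)/def2-SVP in the gas phase was 2.1 kcal/mol too high.

Next comes the starting point. I move the zero from the separated molecules to the complex of the two partners. Counted from there, I get a barrier of 8.7 kcal/mol at ωB97M-V/def2-TZVP//B3LYP-D3(BJ)/def2-SVP in the gas phase, in electronic energy, above the complex of the two partners.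

I check the gap between the two zeros at the geometry's own level. Counted from the complex of the two partners the barrier in electronic energy at B3LYP-D3(BJ)/def2-SVP in the gas phase is 3.6 kcal/mol higher than counted from the separated molecules. Keep basis-set superposition in mind: with a double-zeta basis, partners that sit close use each other's basis functions, so the complex and the saddle point both come out a few kcal/mol too low relative to the separated molecules.

Now I keep the geometries and change the method. With the saddle point and the minima on both sides kept as optimised at B3LYP-D3(BJ)/def2-SVP, the barrier in electronic energy above the separated molecules in the gas phase comes to 3.4 kcal/mol at B3LYP-D3(BJ)/def2-SVP, 7.3 kcal/mol at B3LYP/6-31G(d), 6.1 kcal/mol at M06-2X/def2-TZVP and 5.9 kcal/mol at ωB97M-V/def2-TZVP. I take two of these changes one at a time. In electronic energy in the gas phase, the change from B3LYP-D3(BJ)/def2-SVP to B3LYP/6-31G(d)//B3LYP-D3(BJ)/def2-SVP raises the barrier, counted from the separated molecules, by 3.9 kcal/mol. In electronic energy in the gas phase, the change from B3LYP-D3(BJ)/def2-SVP to M06-2X/def2-TZVP//B3LYP-D3(BJ)/def2-SVP raises the barrier, counted from the separated molecules, by 2.7 kcal/mol.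

Last, I follow the path to the product. The step has a -98.5 kcal/mol reaction energy at ωB97M-V/def2-TZVP//B3LYP-D3(BJ)/def2-SVP in the gas phase, in electronic energy, between the separate, relaxed molecules of the two sides. The blind forecast of -72.0 kcal/mol for the reaction energy in electronic energy between the separate, relaxed molecules of the two sides at ωB97M-V/def2-TZVP//B3LYP-D3(BJ)/def2-SVP in the gas phase was 26.5 kcal/mol too high. It also has a -94.6 kcal/mol reaction energy at ωB97M-V/def2-TZVP//B3LYP-D3(BJ)/def2-SVP in the gas phase, in electronic energy, between the minima at the two ends of the path. The path shows a -90.8 kcal/mol reaction energy at B3LYP-D3(BJ)/def2-SVP in the gas phase, in electronic energy, between the minima at the two ends of the path.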